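The bonds to be made and broken are read from this drawing: `C[C:6](=O)[NH:4]/[C:5](C)=[CH:7]/O>>C[C:6](=O)[C@@:5]1(C)[C@H:7](O)[NH:4]1`. This step is classed by the bonds that change in it: a carbon-carbon bond forms, a carbon-nitrogen bond forms, a carbon-nitrogen bond breaks and a carbon-carbon double bond becomes a single bond; the other members are steps that start from one molecule, taken from two public data sets and computed anew, that share this pattern. The class takes in which changing bonds share an atom and leaves out all else in a structure; in size the members go up to 10 non-hydrogen atoms.

C6-C5 and N4-C7 are the new bonds, N4-C6 breaks, and C5-C7 drops to a single bond. The starting molecule is an open chain with no ring in it. N4 is an amide nitrogen carrying one hydrogen, bonded to the carbonyl carbon C6 and to the alkene carbon C5. C6 bears a methyl group and the carbonyl oxygen. C5 bears a methyl group and is double-bonded to C7. C7 bears one hydrogen and a hydroxyl group. The molecule is an enol and an amide at once. The product holds a three-membered ring of N4, C5 and C7, an aziridine. C5 now bears the acetyl group and its methyl group on the ring, and C6 is a ketone carbon. C7 is a ring carbon with one hydrogen and a hydroxyl group, and N4 is a ring nitrogen with one hydrogen and no carbonyl on it. C5 and C7 are both stereocentres in the product, each drawn with a set configuration. At the saddle point the reacting atoms N4, C5, C6 and C7 form a ring of four atoms.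

Counted from the minimum at the reactant end of the path: electronic energies, gas phase, geometries from B3LYP-D3(BJ)/def2-SVP throughout. The barrier of this step: 80.2 kcal/mol at M06-2X/def2-TZVP; 80.1 kcal/mol at ωB97M-V/def2-TZVP; the move, -0.1 kcal/mol. In its class, 182 steps computed alike, the same change comes to -1.1 kcal/mol in the median and to between -2.2 kcal/mol and -0.2 kcal/mol in eight of ten: this step lies over the upper end of that span. What carries over to a next step computed alike is the barrier at M06-2X/def2-TZVP plus the class's median, with an allowance of 1.1 kcal/mol, as an estimate of the barrier at ωB97M-V/def2-TZVP: the sum lay that near in eight of ten or more of the steps counted. Taken as it is, this step's barrier at M06-2X/def2-TZVP misses the one at ωB97M-V/def2-TZVP by 0.1 kcal/mol; the sum with the median, 79.1 kcal/mol, is 1.0 kcal/mol off, within the allowance; on this step the median added makes the miss larger, not smaller; the allowance is the longer of the span's two sides from the median, so a step beyond the end nearer the median can still lie within the allowance. This step is one of the 182 steps counted.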